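The forecaster thought of this step as a bridge leaving a bicyclic molecule in one piece. The step as drawn is `C[Si](C)(C)[C@:11]12[CH:4]=[CH:7][C@H:1]([O:2][C:9]1=O)[C:3](C(F)F)=[CH:10]2>>C[Si](C)(C)[c:11]1[cH:4][cH:7][cH:1][c:3](C(F)F)[cH:10]1.O=[C:9]=[O:2]`. As drawn, from left to right, this step is a retro-Diels-Alder loss of carbon dioxide from the bicyclic adduct of a 2-pyrone and an alkyne. The six-membered carbocycle of the reactant runs through C11, C4, C7, C1, C3 and C10, with a double bond between C4 and C7 and another between C3 and C10. It is spanned by a bridge of two atoms: the carbonyl carbon C9 is bonded to C11, and the ring oxygen O2 is bonded to C1 and to C9. A trimethylsilyl group sits on the bridgehead C11, and the other bridgehead, C1, carries a hydrogen. A difluoromethyl group stands on C3, the neighbour of C1. Two bonds break as drawn, C11-C9 and C1-O2. The six ring carbons remain as a benzene ring, and C9 leaves with O2 and its carbonyl oxygen as carbon dioxide.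

The forecaster reasoned that the carbon-oxygen bond would be the weaker and more polarizable of the two. It expected that bond to lead because its cleavage would give an oxygen with carboxylate-like charge shared with the carbonyl. The difluoromethyl group on C3 should withdraw electron density and discourage positive character at C1, and that should hold the carbon-oxygen bond back somewhat. The trimethylsilyl group on C11 should be comfortable beside negative or radical character, which should slightly ease the stretching of C11-C9. The forecaster concluded that the carbon-oxygen bond would be stretched beyond the carbon-carbon bond. The forecaster argued that two sigma bonds breaking in one step would both need appreciable stretching before the new ring could repay the cost. The forecaster inferred the height of the barrier from that cost. The forecaster reasoned that the gain of a benzene ring and the release of carbon dioxide would make the step strongly exothermic, which should keep the transition state from being very advanced. The need to stretch both bonds should pull the other way, and the forecaster concluded that the transition state would be central.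

Barriers are counted from the reactant at its lowest located minimum; unless something else is named they are given in electronic energy, in the gas phase, at ωB97X-D/def2-SVP//B3LYP-D3(BJ)/def2-SVP. For the two ends of the step, the calculation assigns a -43.2 kcal/mol reaction energy in electronic energy between the separate, relaxed molecules of the two sides at ωB97X-D/def2-SVP//B3LYP-D3(BJ)/def2-SVP in the gas phase. The path runs in one stage. The surroundings of the molecule are the next question. In the calculation, going from the gas phase to the SMD (solvation model based on density) continuum model of toluene at B3LYP-D3(BJ)/def2-SVP, in electronic energy, moves the barrier, counted from the reactant at its lowest located minimum, by 0.2 kcal/mol, which counts as about the same. Likewise, going from the gas phase to the SMD (solvation model based on density) continuum model of acetonitrile at B3LYP-D3(BJ)/def2-SVP, in electronic energy, moves the barrier, counted from the reactant at its lowest located minimum, by 0.4 kcal/mol, which counts as about the same. Turning to the height of the barrier itself, on the geometries optimised at B3LYP-D3(BJ)/def2-SVP, the saddle point's and those of the minima on both sides, the barrier in electronic energy above the reactant at its lowest located minimum in the gas phase comes to 14.3 kcal/mol at B3LYP-D3(BJ)/def2-SVP, 13.9 kcal/mol at B3LYP/6-31G(d), 19.3 kcal/mol at M06-2X/6-311+G(d,p), 17.9 kcal/mol at ωB97X-D/6-311+G(d,p) and 19.6 kcal/mol at ωB97X-D/def2-SVP. The blind forecast of 28.0 kcal/mol for the barrier in electronic energy above the reactant at its lowest located minimum at ωB97X-D/def2-SVP//B3LYP-D3(BJ)/def2-SVP in the gas phase was 8.4 kcal/mol too high.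

The geometry of the bridge comes next. The carbon-carbon bond of the bridge shows a C11-C9 distance of 1.56 Å at the reactant end of the path and a C11-C9 distance of 1.77 Å at the transition state. The forecast of 2.05 Å for C11-C9 was 0.28 Å too long. The carbon-oxygen bond of the bridge shows a C1-O2 distance of 1.46 Å at the reactant end of the path and a C1-O2 distance of 1.91 Å at the transition state. The forecast of 2.15 Å for C1-O2 was 0.24 Å too long.

How far have the bonds come at the saddle point? Here, by bond order is meant the Wiberg bond order in the IAO basis, by charge the IAO charge, at B3LYP-D3(BJ)/def2-SVP. The bond order of C11-C9 at the transition state, 0.64, is larger than that of C1-O2, 0.46. Around C11, the ring shows a bond order of 1.09 for C11-C4 at the transition state and a bond order of 1.10 for C11-C10. Around C1, it shows a bond order of 1.17 for C7-C1 and a bond order of 1.14 for C1-C3. The two drawn double bonds of the ring show a bond order of 1.72 for C4-C7 and a bond order of 1.67 for C10-C3. The departing fragment has a bond order of 1.41 for O2-C9. In terms of progress, C11-C9 stands at 29% of its change in bond order, and C1-O2 stands at 48% of its change in bond order. At the transition state, C1-O2 is further along than C11-C9. The pair of breaking bonds comes with a synchronicity of 0.75 at the transition state. The two breaking bonds have made 39% of their change in bond order on average at the transition state. The blind forecast that the transition state would be central does not hold: the transition state is early.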